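Question: follow the cycloaddition of `N#C[C:4]#[N+:8][O-:9]` to `[CH2:3]=[C:6](CC)C(=O)OC` along its computed path, and say where the transition state lies, how high it stands and how the two new bonds develop.

Two bonds have to be made: C4-C6 forms and O9-C3 forms. No bond of the drawn structures is broken outright. The labelled reaction is `N#C[C:4]#[N+:8][O-:9].CC[C:6](C(=O)OC)=[CH2:3]>>CC[C@:6]1(C(=O)OC)[C:4](C#N)=[N:8][O:9][CH2:3]1`. In `N#C[C:4]#[N+:8][O-:9]` the carbon C4 carries a cyano group and is triply bonded to N8, which bears a formal positive charge; O9 sits on N8 with a formal negative charge. In `CC[C:6](C(=O)OC)=[CH2:3]` the carbon C6 carries an ethyl group and a methyl ester group, and C3 is the methylene end of the double bond. As the new bonds close, C4-N8 drops to a double bond and C6-C3 drops to a single bond. The product `CC[C@@:6]1(C(=O)OC)[CH2:3][O:9][N:8]=[C:4]1C#N` holds a ring of five atoms, made up of C6, C4, N8, O9 and C3, and C6 has become a quaternary centre within it. At the transition state the reacting atoms form a ring of five atoms as well, with the ester carbonyl group s-cis to the reacting C6-C3 double bond.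

Three things are open. Where on the path does the transition state lie? How high is the barrier? Do the changes in bonding come in one stage or in several?

Two conventions come before any number. For the bonding, the charges are IAO charges and the bond orders are of Wiberg's kind, in the IAO basis. For the energetics, energies are given in electronic energy at B3LYP-D3(BJ)/def2-SVP in the gas phase, unless something else is named, and a barrier is counted from the complex of the two partners.

The place to look at to begin with is the top of the profile, and there the two gaps that have to close, one between the carbons C4 and C6 and one between O9 and the methylene carbon C3. In the calculation, 33% into the stretch of the path in which the bonds change, the electronic energy at B3LYP-D3(BJ)/def2-SVP in the gas phase stands at 15.8 kcal/mol above the complex of the two partners; C4-C6 is 2.26 Å long (bond order 0.26), O9-C3 is 2.25 Å long (0.25). On the position of this point, judged by how far the bond changes have come, the transition state is early.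

What does this top cost? The optimised path has a barrier in electronic energy above the complex of the two partners at B3LYP-D3(BJ)/def2-SVP in the gas phase that comes to 15.8 kcal/mol. A second energy on the same geometry yields a barrier in electronic energy above the complex of the two partners at ωB97M-V/def2-TZVP//B3LYP-D3(BJ)/def2-SVP in the gas phase that comes to 17.3 kcal/mol.

Next comes the question of stages. Along the path the bonds change in one stage. For each new bond the midpoint of its change can be located: C4-C6 reaches half of its change at 50% of the stretch of the path in which the bonds change, and O9-C3 reaches half of its change at 52% of that stretch.

What remains is the product side of the path, where the thing to look at is again the pair of closing contacts and the energy relative to the complex. Computed there, 77% into the stretch of the path in which the bonds change, the electronic energy at B3LYP-D3(BJ)/def2-SVP in the gas phase stands at 6.4 kcal/mol below the complex of the two partners; C4-C6 is 1.78 Å long (bond order 0.78), O9-C3 is 1.83 Å long (0.71).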